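`O=[S:5]1(=O)[CH2:4][CH:7]=[CH:1][C:8](c2c(F)c(F)c(F)c(F)c2F)=[CH:2][CH2:3]1`

Which groups sit on or next to the reacting atoms? S5 bears two oxygens, each drawn with a double bond, and its two other bonds run to the methylene carbons C3 and C4. C2 is the neighbour of C3 and carries one hydrogen; C7 is the neighbour of C4 and also carries one hydrogen. A pentafluorophenyl group sits on C8, which carries no hydrogen.

What does the step look like as drawn? The reaction is `O=[S:5]1(=O)[CH2:4][CH:7]=[CH:1][C:8](c2c(F)c(F)c(F)c(F)c2F)=[CH:2][CH2:3]1>>O=[S:5]=O.Fc1c(F)c(F)c(/[C:8](=[CH:1]/[CH:7]=[CH2:4])[CH:2]=[CH2:3])c(F)c1F`.

The step drawn here, read from left to right, is a cheletropic loss of sulfur dioxide from a 2,7-dihydrothiepine 1,1-dioxide to a hexa-1,3,5-triene whose middle double bond is cis along the chain.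

How is the reactant ring built? Starting from S5, the ring of `O=[S:5]1(=O)[CH2:4][CH:7]=[CH:1][C:8](c2c(F)c(F)c(F)c(F)c2F)=[CH:2][CH2:3]1` runs through C4, C7, C1, C8, C2 and C3 and back to S5, seven atoms in all. It holds two carbon-carbon double bonds, C7-C1 and C8-C2, and the single bond C1-C8 joins them.

Which bonds break? C4-S5 and C3-S5 break, and these are the two bonds from sulfur to carbon. S5 and its two oxygens make up sulfur dioxide, `O=S=O`.

What changes among the carbons? C4-C7 rises to a double bond, C1-C8 rises to a double bond, and C2-C3 rises to a double bond. C7-C1 drops to a single bond, and C8-C2 drops to a single bond.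

What is new in the organic product? In `[CH2:4]=[CH:7]/[CH:1]=[C:8](\[CH:2]=[CH2:3])c1c(F)c(F)c(F)c(F)c1F`, C3 and C4 are the methylene ends of an open chain of six carbons, each with a double bond in place of its bond to sulfur, and C8, with its pentafluorophenyl group, belongs to the middle double bond.

One level throughout, B3LYP-D3(BJ)/def2-SVP, geometries and harmonic frequencies included; 298.15 K, an ideal gas at 1 atm; in this class one molecule passes through the saddle point; each barrier is taken from the reactant at its lowest located minimum.

To the electronic barrier are added the changes in zero-point energy and thermal enthalpy and the entropy term, which is minus the temperature times the change in entropy.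

This step's barrier goes from 20.7 kcal/mol in electronic energy to 16.5 kcal/mol in free energy: by -4.2 kcal/mol.

109 steps of the class are counted: their median correction is -4.0 kcal/mol, and four of five run from -4.7 kcal/mol to -3.1 kcal/mol; this step's correction lies inside that range.

Taking 4.0 kcal/mol off the electronic barrier of each of these steps gave the one in free energy to within 0.9 kcal/mol in at least four cases in five: the margin to keep.

The rule's answer for this step is 16.7 kcal/mol, the calculated barrier 16.5 kcal/mol; they part by 0.2 kcal/mol: inside the margin. On the same geometries the more reliable ωB97M-V/def2-TZVP gives this step an electronic barrier of 37.7 kcal/mol.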